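In `[H]/[O+:8]=[C-:9]\[C:6](C)(N)[CH:7]=C=C>>C=C=[CH:7]/[C:9]([OH:8])=[C:6](\C)N`, C9-C7 forms and C6-C7 breaks. The steps of one class all share one pattern of changing bonds between the same elements; in this step a carbon-carbon bond forms, a carbon-carbon bond breaks, a carbon-carbon single bond becomes a double bond and a carbon-oxygen double bond becomes a single bond; the members are steps that start from one molecule, taken from a public data set and computed anew. Membership goes by the changing bonds and by which of them share an atom, not by what else the molecule bears; the largest member has 10 non-hydrogen atoms.

The reactant is a single open-chain molecule, drawn with a formal positive charge on O8 and a formal negative charge on C9. O8 carries one hydrogen and is joined by a double bond to C9, whose only other neighbour is C6. C6 has four non-hydrogen neighbours: a methyl group, an amino group, C9 and C7. C7 bears one hydrogen and opens an allene unit of three carbons that ends in a methylene group. The allene unit passes from C6 to C9, and in the same step C9-O8 drops to a single bond and C9-C6 rises to a double bond. At the saddle point C6, C7 and C9 form a three-membered ring, with O8 outside it. In the product, drawn as a neutral molecule, C9 bears the hydroxyl group of O8, the allene unit through C7, and a double bond to C6, and C6 bears the methyl group, the amino group and that double bond.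

Geometries from B3LYP-D3(BJ)/def2-SVP; on them electronic energies in the gas phase, barriers from the minimum at the reactant end of the path. At M06-2X/def2-TZVP this step's barrier is 23.2 kcal/mol, at ωB97M-V/def2-TZVP 26.5 kcal/mol: a move by +3.3 kcal/mol. Over 62 steps of the class, computed alike, that change has a median of +1.8 kcal/mol; its middle eight tenths run from +1.2 kcal/mol to +3.1 kcal/mol: this step lies over the upper end of that span. The barrier at ωB97M-V/def2-TZVP of a next step computed alike is estimated by its barrier at M06-2X/def2-TZVP with the class's median added, give or take 1.3 kcal/mol: it held in eight of ten or more of these steps. With nothing added this step's barriers at M06-2X/def2-TZVP and at ωB97M-V/def2-TZVP lie 3.3 kcal/mol apart; once the median is added the distance is 1.5 kcal/mol (the sum: 25.0 kcal/mol): outside the allowance. This step belongs to the 62 steps counted.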